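Where between its two ends does the transition state of this step stand, and what does the passage cost?

The step as drawn is `C[C@H:5]1[O:1][CH:6]=[C:3]1c1ccncc1>>C/[CH:5]=[C:3](/c1ccncc1)[CH:6]=[O:1]`. The step drawn here, read from left to right, is a four-electron ring opening of a 2H-oxete.

On the left, the ring holds four atoms: O1, C5, C3 and C6. C5 bears a methyl group and a hydrogen, C3 bears the pyridine ring through the carbon opposite its nitrogen, and C6 bears a hydrogen. C6-C3 is the double bond of the ring. On the right, the ring is gone: O1 and C6 belong to an aldehyde group, and C3 and C5 are joined by a double bond. Reading across, O1-C5 breaks, O1-C6 rises to a double bond, C3-C5 rises to a double bond, and C6-C3 drops to a single bond. Four bonds change, and one of them is lost outright.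

That leaves several open questions. Does anything lie between the two ends? The path has a single stage. How far does O1 stand from C5 at the saddle point? The optimised structures have O1-C5 at 1.49 Å at the reactant end of the path and O1-C5 at 2.06 Å at the transition state.

How far has the breaking bond come in electronic terms, and what of the other three? By bond order is meant the Wiberg bond order in the IAO basis, by charge the IAO charge, at B3LYP-D3(BJ)/def2-SVP. O1-C5 has made 53% of its change in bond order at the transition state. Around the ring, the calculation finds O1-C6 with a bond order of 1.45, C3-C5 with a bond order of 1.20 and C6-C3 with a bond order of 1.39. Where does that place the saddle point between the two ends? This is a central transition state.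

Does either end of the breaking bond take up charge as the two atoms part? Oxygen has a charge of -0.36 e on O1 at the reactant end of the path and a charge of -0.41 e on O1 at the transition state. The carbon partner has a charge of 0.12 e on C5 at the reactant end of the path and a charge of 0.12 e on C5 at the transition state.

How high is the climb, and where does the step end? What follows is electronic energy at M06-2X/def2-TZVP on geometries from B3LYP-D3(BJ)/def2-SVP in the gas phase wherever nothing else is named, with each barrier counted from the minimum at the reactant end of the path. The passage over the saddle point requires a barrier in electronic energy above the minimum at the reactant end of the path at M06-2X/def2-TZVP//B3LYP-D3(BJ)/def2-SVP in the gas phase that comes to 33.9 kcal/mol. The step closes with a reaction energy of -17.9 kcal/mol in electronic energy between the minima at the two ends of the path at M06-2X/def2-TZVP//B3LYP-D3(BJ)/def2-SVP in the gas phase.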